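`CC(C)(C)[C:4]1([C:8](=O)[N:6]=[N+:2]=[N-:1])CCC1>>CC(C)(C)[C:4]1([N:6]=[C:8]=O)CCC1.[N:2]#[N:1]`

`O=[C:8]([N:6]=[N+:2]=[N-:1])[C:4]1(C2OCCO2)CCC1>>[N:1]#[N:2].O=[C:8]=[N:6][C:4]1(C2OCCO2)CCC1`

Taken from left to right as drawn, the one reaction is a Curtius rearrangement and so is the other.

A single group separates the two structures: the substituent on C4 is a tert-butyl group in the tert-butyl member and a 1,3-dioxolan-2-yl group in the 1,3-dioxolan-2-yl member. The left-hand side of each reaction holds one molecule, an acyl azide. In it, C4 belongs to a four-membered carbon ring and carries the carbonyl carbon C8, and C8 bears the azide chain of N6, N2 and N1. The right-hand side holds two molecules: an isocyanate, in which C4 carries N6 and N6 is joined to C8, and molecular nitrogen, made up of N2 and N1. The bond C4-N6 is new on the right-hand side. C4-C8 and N6-N2 are gone. C8-N6 rises to a double bond, and N2-N1 is drawn as a triple bond on the right-hand side. On both sides the changed group stands directly on C4, an atom whose bonds change. Its point of attachment in the tert-butyl member is a carbon bearing three methyl groups; in the 1,3-dioxolan-2-yl member it is the carbon between the two oxygen atoms of a five-membered ring.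

For both members the reaction energy is taken between the separate, relaxed molecules of the two sides, right-hand side less left-hand side; at neither level is a structure relaxed again: reactants and products stand as optimised at B3LYP-D3(BJ)/def2-SVP; two reaction energies within 1.0 kcal/mol of each other are too close to call; otherwise the more negative one is named as the lower; the reaction energies compared are electronic ones, for the gas phase.

The reaction energies at B3LYP-D3(BJ)/def2-SVP are -47.2 kcal/mol (the tert-butyl member) and -48.7 kcal/mol (the 1,3-dioxolan-2-yl member): the 1,3-dioxolan-2-yl member is lower in reaction energy by 1.5 kcal/mol.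

The tert-butyl member's reaction energy at B3LYP-D3(BJ)/def2-TZVP amounts to -52.4 kcal/mol, the 1,3-dioxolan-2-yl member's to -53.6 kcal/mol; the difference comes to 1.2 kcal/mol, and the lower value belongs to the 1,3-dioxolan-2-yl member.

The difference, the 1,3-dioxolan-2-yl member's reaction energy less the tert-butyl member's, is itself a reaction energy: that of a formal exchange, the 1,3-dioxolan-2-yl member's reaction run forwards and the tert-butyl member's run backwards.

From B3LYP-D3(BJ)/def2-SVP to B3LYP-D3(BJ)/def2-TZVP, -5.2 kcal/mol is the shift of the tert-butyl member's reaction energy and -4.9 kcal/mol that of the 1,3-dioxolan-2-yl member's; with its sign, the difference is -1.5 kcal/mol before and -1.2 kcal/mol after the change, 0.3 kcal/mol apart.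

For 297 pairs from 203 reactions of the class, a reaction energy shifts by 4.9 kcal/mol in the median, a difference by 0.2 kcal/mol (sizes only); eight in ten differences change by 0.5 kcal/mol at most; ranking is possible at B3LYP-D3(BJ)/def2-SVP for 148 pairs: at B3LYP-D3(BJ)/def2-TZVP the ranking comes out the same in 136, opposite in none, too close to call in 12; that count includes this pair.

In the case of one more pair from this class, the difference at B3LYP-D3(BJ)/def2-SVP serves as the estimate at B3LYP-D3(BJ)/def2-TZVP, to within 0.5 kcal/mol eight times out of ten; of the 148 ranked pairs the ranking survives in 136; one reaction energy alone shifts by 4.9 kcal/mol in the median, at least double the 0.2 kcal/mol of a difference; the accuracy of either level is not what these counts test.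

This pair: a change of 0.3 kcal/mol in the difference, within the 0.5 kcal/mol that covers eight pairs in ten; at B3LYP-D3(BJ)/def2-SVP as at B3LYP-D3(BJ)/def2-TZVP, the lower reaction energy belongs to the 1,3-dioxolan-2-yl member.

How often such an estimate holds was counted on some computed cases of the class; for further cases it may hold less often.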